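`COC(OC)[Si:4](C)(C)[CH2:9][C:7]#[N:8]`

How does the silicon in this nitrile get from carbon to nitrogen, and how high is the way over?

Let us take it slowly and begin with the drawing. Si4 carries two methyl groups and a dimethoxymethyl group, that is, a carbon with two methoxy groups on it, and its fourth bond goes to C9. C9 is a methylene carbon with two hydrogens, and it is joined to C7, the carbon of the cyano group. C7 is triply bonded to N8, and N8 has no other neighbour. Here is the whole reaction as drawn: `COC(OC)[Si:4](C)(C)[CH2:9][C:7]#[N:8]>>COC(OC)[Si:4](C)(C)[N:8]=[C:7]=[CH2:9]`. Compare the two sides atom by atom. The three groups on Si4 stay as they are, and C9 keeps its two hydrogens on both sides. The bond Si4-C9 breaks and the bond Si4-N8 forms. On the right-hand side, C9-C7 is drawn as a double bond and C7-N8 is drawn as a double bond too, so the chain reads Si4, N8, C7, C9. The silicon thus travels from C9 to N8, past C7, which keeps both of its neighbours. The step drawn here, read from left to right, is a 1,3 shift of silicon from carbon to nitrogen in alpha-silyl nitriles.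

All of this can be read from the drawing alone. Two things stay open: where the transition state lies on the path, and how high it stands. For those we turn to the calculation, and two conventions come with it. Unless something else is named, an energy here is an electronic energy at B3LYP-D3(BJ)/def2-SVP in the gas phase and a barrier is counted from the minimum at the reactant end of the path. Bond orders are Wiberg bond orders in the IAO basis and charges are IAO charges. As for the path as a whole, the path has a single stage.

We keep our eyes on Si4 and its bonds to C9 and N8. Where does the transition state lie? The transition state lies at 43% of the stretch of the path in which the bonds change. Take Si4-N8 and Si4-C9 at that saddle point: 43% into the stretch of the path in which the bonds change, the electronic energy at B3LYP-D3(BJ)/def2-SVP in the gas phase stands at 52.6 kcal/mol above the minimum at the reactant end of the path; Si4-N8 is 2.25 Å long (bond order 0.22), Si4-C9 is 2.48 Å long (0.22).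

How high is that saddle point? The climb comes out as a 52.6 kcal/mol barrier in electronic energy above the minimum at the reactant end of the path at B3LYP-D3(BJ)/def2-SVP in the gas phase. Beside it stands a 50.7 kcal/mol barrier in electronic energy above the minimum at the reactant end of the path at ωB97M-V/def2-TZVP//B3LYP-D3(BJ)/def2-SVP in the gas phase.

Is the saddle point early, central or late? Early or late is judged here by the bond orders: on average the two forming and breaking bonds have come 50% of their way at the transition state (early under 40%, late over 60%), which makes it central; the place on the way, in per cent of the stretch, is a second measure.

Now go on along the path and look at Si4-N8 and Si4-C9 once more: 76% into the stretch of the path in which the bonds change, the electronic energy at B3LYP-D3(BJ)/def2-SVP in the gas phase stands at 31.1 kcal/mol above the minimum at the reactant end of the path; Si4-N8 is 1.87 Å long (bond order 0.63), Si4-C9 is 3.01 Å long (0.03). At 76% of that stretch the path is not yet at its end: the energy there lies 23.3 kcal/mol above the minimum at the product end of the path. The calculation gives a reaction energy of 7.8 kcal/mol in electronic energy between the minima at the two ends of the path at B3LYP-D3(BJ)/def2-SVP in the gas phase.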